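`C/[N:6]=[CH:9]/[O:8][c:1]1ccc(Cl)cn1`

C1-N6 to make and C1-O8 to break: that is our case today, and here is the reaction as drawn: `C/[N:6]=[CH:9]/[O:8][c:1]1ccc(Cl)cn1>>C[N:6]([CH:9]=[O:8])[c:1]1ccc(Cl)cn1`. As drawn, from left to right, this step is a Chapman rearrangement.

What are you looking at on the left? Start with the six-membered ring of the reactant, which holds five carbons and one nitrogen. C1 is the ring carbon next to that ring nitrogen, and a chlorine sits on the ring carbon across from C1. What does C1 carry outside the ring? It carries O8. O8 has single bonds to C1 and to C9, and it links the ring to a short chain. C9 bears one hydrogen and has a double bond to N6, and N6 bears a methyl group. You will notice that N6 has no bond to the ring yet.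

Which atoms take part, then? Four of them: C1, O8, C9 and N6. They are the atoms of the chain and the ring carbon that holds it. C1-O8 breaks, and C1-N6 forms in the same step, so C1 exchanges its oxygen for a nitrogen. Now turn to the other two bonds. O8-C9 rises to a double bond. C9-N6 drops to a single bond.

What is new on the right? The product is a formamide: N6 now bears the ring at C1, the methyl group and the formyl carbon C9, and O8 is the carbonyl oxygen on C9.

Electronic energies in the gas phase, barriers from the reactant at its lowest located minimum; both levels on geometries from B3LYP-D3(BJ)/def2-SVP. At B3LYP/def2-SVP this step's barrier is 40.4 kcal/mol, at B3LYP-D3(BJ)/def2-SVP 40.1 kcal/mol: a move by -0.3 kcal/mol. The class's own record, 102 steps computed alike: a median move of -0.3 kcal/mol, eight of ten from -1.2 kcal/mol to +0.2 kcal/mol: this step lies inside that span. A small median move, -0.3 kcal/mol: on a next step of this class computed alike allow for 0.9 kcal/mol around the barrier at B3LYP/def2-SVP with the median added: so near the sum came to the barrier at B3LYP-D3(BJ)/def2-SVP in eight of ten or more of these steps. Tried on this step: 40.1 kcal/mol expected, 40.1 kcal/mol found at B3LYP-D3(BJ)/def2-SVP: off by 0.0 kcal/mol, inside the allowance.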